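Start with what sits on the reacting atoms in this step: `O=C1CC[CH:9]=[C:10]1Br.O=[N+]([O-])c1cccc([C:1](=[O:5])[O:6][OH:2])c1>>O=C1CC[C@@H:9]2[C@@:10]1(Br)[O:2]2.O=[N+]([O-])c1cccc([C:1]([OH:5])=[O:6])c1`. What do you see on the left? The ring has five members and holds a ketone. C10 carries a bromine and is bonded directly to the ketone carbon, and C9 carries a hydrogen and a ring methylene. C9-C10 is drawn double. In the partner, the peroxide oxygen O2 bears H2 and is bonded to O6, and C1 sits on a benzene ring with a nitro group in the meta position. Which bonds change as drawn? C9-O2, C10-O2 and H2-O5 form; O2-O6 and O2-H2 break.

As drawn, from left to right, this step is an epoxidation of an alkene by a peracid (the Prilezhaev reaction).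

What would you guess from the drawing alone? The forecaster reasoned that the ketone and the bromine would pull electron density out of the double bond and leave a poor nucleophile. It argued that the nitro group should make the peroxide oxygen more electrophilic and lower the barrier somewhat. It judged that this help would be too weak to compensate. The barrier should therefore stand above that of a plain alkene. For the reaction energy, the forecaster reasoned that swapping a weak oxygen-oxygen bond and a pi bond for two strong carbon-oxygen bonds should release a great deal of energy. It expected the lost conjugation with the ketone to trim that release a little.

Now for the calculation, and one convention to begin with: what follows is electronic energy at ωB97M-V/def2-TZVP on geometries from B3LYP-D3(BJ)/def2-SVP in the gas phase, with each barrier counted from the separated molecules, wherever nothing else is named. How high is the saddle point? The calculation finds a barrier that comes to 26.1 kcal/mol in electronic energy above the separated molecules at ωB97M-V/def2-TZVP//B3LYP-D3(BJ)/def2-SVP in the gas phase. The blind forecast of 23.0 kcal/mol for the barrier in electronic energy above the separated molecules at ωB97M-V/def2-TZVP//B3LYP-D3(BJ)/def2-SVP in the gas phase turned out 3.1 kcal/mol too low.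

What kind of energy is that? It is the bare electronic energy, so let us go on from it. With zero-point vibrations in place you reach a barrier that comes to 25.9 kcal/mol in electronic energy with zero-point energy above the separated molecules at ωB97M-V/def2-TZVP//B3LYP-D3(BJ)/def2-SVP in the gas phase. Thermal terms then bring you to a barrier that comes to 26.0 kcal/mol in enthalpy above the separated molecules at ωB97M-V/def2-TZVP//B3LYP-D3(BJ)/def2-SVP in the gas phase.

And free energy? The free energy of activation is the free-energy difference between the transition state and the chosen starting point. Your first value here is a barrier that comes to 37.8 kcal/mol in free energy (harmonic, 1 atm) above the separated molecules at ωB97M-V/def2-TZVP//B3LYP-D3(BJ)/def2-SVP in the gas phase. Handle the low modes differently and you have a barrier that comes to 39.8 kcal/mol in free energy (low modes after Grimme, 1 atm) above the separated molecules at ωB97M-V/def2-TZVP//B3LYP-D3(BJ)/def2-SVP in the gas phase. The standard state is the next thing to vary, with a barrier that comes to 35.9 kcal/mol in free energy (harmonic, 1 M) above the separated molecules at ωB97M-V/def2-TZVP//B3LYP-D3(BJ)/def2-SVP in the gas phase. Its counterpart for the other treatment of the low modes is a barrier that comes to 37.9 kcal/mol in free energy (low modes after Grimme, 1 M) above the separated molecules at ωB97M-V/def2-TZVP//B3LYP-D3(BJ)/def2-SVP in the gas phase.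

From where do you count? So far you have counted from the separated molecules. The minimum at the reactant end of the path offers a second zero, the complex of the two partners. Counted from that complex, the calculation arrives at a barrier that comes to 30.9 kcal/mol in electronic energy above the complex of the two partners at ωB97M-V/def2-TZVP//B3LYP-D3(BJ)/def2-SVP in the gas phase. For free energy you have a barrier that comes to 31.5 kcal/mol in free energy (low modes after Grimme, 1 M) above the complex of the two partners at ωB97M-V/def2-TZVP//B3LYP-D3(BJ)/def2-SVP in the gas phase. How far apart do the two zeros lie? Counted from the complex of the two partners the barrier in electronic energy at B3LYP-D3(BJ)/def2-SVP in the gas phase is 7.2 kcal/mol higher than counted from the separated molecules. One caution: in a basis of this size each partner borrows the other's basis functions once the two are close, which lowers the complex and the transition state by a few kcal/mol against the separated molecules (basis-set superposition).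

Where does the step lead? The path has a reaction energy of -50.8 kcal/mol in electronic energy between the minima at the two ends of the path at ωB97M-V/def2-TZVP//B3LYP-D3(BJ)/def2-SVP in the gas phase. The geometry level gives a reaction energy of -50.2 kcal/mol in electronic energy between the minima at the two ends of the path at B3LYP-D3(BJ)/def2-SVP in the gas phase. The separate molecules show a reaction energy of -46.8 kcal/mol in electronic energy between the separate, relaxed molecules of the two sides at ωB97M-V/def2-TZVP//B3LYP-D3(BJ)/def2-SVP in the gas phase. The blind forecast of -46.0 kcal/mol for the reaction energy in electronic energy between the separate, relaxed molecules of the two sides at ωB97M-V/def2-TZVP//B3LYP-D3(BJ)/def2-SVP in the gas phase turned out 0.8 kcal/mol too high, which counts as a hit.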